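`CC[CH:5]=[C:3]=O.CCO[CH:1]=[CH2:2]`

An ethyl group sits on C5 of the ketene `CC[CH:5]=[C:3]=O`, next to C3, the carbon that carries the oxygen. The alkene `CCO[CH:1]=[CH2:2]` bears an ethoxy group on C1, and its other alkene carbon, C2, is a methylene end. The reaction as drawn is `CC[CH:5]=[C:3]=O.CCO[CH:1]=[CH2:2]>>CCO[C@H:1]1[C:3](=O)[C@H:5](CC)[CH2:2]1`. The step drawn here, read from left to right, is a [2+2] cycloaddition of a ketene with an alkene to a cyclobutanone. C5 bears one hydrogen besides the ethyl group, and C1 bears one hydrogen besides the oxygen of the ethoxy group. Two bonds form, each between a carbon of the ketene and a carbon of the alkene: C5-C2 joins the ethyl-bearing carbon to the methylene end, and C3-C1 joins the carbonyl carbon to the ethoxy-bearing carbon. C5-C3 drops to a single bond, and C1-C2 drops to a single bond. The new ring has four members, with C3, now a ring ketone carbon, lying between C1 and C5, and with C2 as a ring methylene. The product is drawn with a defined configuration at C1 and at C5. On geometries from B3LYP-D3(BJ)/def2-SVP throughout: electronic energies in the gas phase, with barriers from the separated molecules. +3.6 kcal/mol: by so much this step's barrier moves from B3LYP-D3(BJ)/def2-SVP, 24.0 kcal/mol, to B3LYP-D3(BJ)/def2-TZVP, 27.6 kcal/mol. The class's own record, 76 steps computed alike: a median move of +2.8 kcal/mol, eight of ten from +2.0 kcal/mol to +4.0 kcal/mol: this step lies inside that span. In eight of ten or more of these steps the class's median, added to the barrier at B3LYP-D3(BJ)/def2-SVP, gave the barrier at B3LYP-D3(BJ)/def2-TZVP to within 1.2 kcal/mol: on a next step of the class computed alike allow for that much. If nothing is added, this step's barrier at B3LYP-D3(BJ)/def2-SVP is 3.6 kcal/mol off the one at B3LYP-D3(BJ)/def2-TZVP; the class's median added gives a sum of 26.8 kcal/mol, 0.8 kcal/mol away: within the allowance. This step is itself among the 76 steps counted.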